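`COC(=O)c1ccc([C@:8]2(C(F)(F)F)[CH2:3][C:9](=O)[O:6]2)cc1>>COC(=O)c1ccc([C:8](C(F)(F)F)=[O:6])cc1.O=[C:9]=[CH2:3]`

`CC(=O)OC[C@:8]1(C(F)(F)F)[CH2:3][C:9](=O)[O:6]1>>CC(=O)OC[C:8](C(F)(F)F)=[O:6].O=[C:9]=[CH2:3]`

The two reactions drawn here belong to one class: read from left to right, each is a [2+2] cycloreversion of a beta-lactone to a ketene and a carbonyl compound.

The single change between the two structures is the group on C8. In the 4-(methoxycarbonyl)phenyl member that group is a benzene ring, bonded to C8 through one ring carbon, and the ring carbon opposite bears a methyl ester. In the acetoxymethyl member it is a methylene carbon bonded to C8, and that carbon bears the oxygen of an acetate ester. Each reactant is a beta-lactone, a ring of four atoms. Going round it, C8 is bonded to C3, C3 to C9, C9 to O6 and O6 back to C8. C3 is a methylene carbon, C9 carries a carbonyl oxygen outside the ring, and C8 carries a trifluoromethyl group as well as the varied group. Two bonds break in both reactions, C3-C8 and O6-C9, and the ring opens into two molecules. C3-C9 rises to a double bond, and C8-O6 rises to a double bond. The varied group stands directly on C8, one of the reacting atoms. One product is the same for both members: ketene, made up of C3, C9 and the oxygen on C9. The other product is a trifluoromethyl ketone with C8 as its carbonyl carbon and O6 as its carbonyl oxygen, and it keeps the varied group on C8.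

One set of geometries, from B3LYP-D3(BJ)/def2-SVP, serves both levels; gaps of 1.0 kcal/mol or less are left uncalled; either member's barrier starts from the reactant at its lowest located minimum; the kind of energy and the medium stay the same throughout: electronic energy, in the gas phase.

At M06-2X/def2-TZVP the calculation gives 57.9 kcal/mol for the 4-(methoxycarbonyl)phenyl member and 54.0 kcal/mol for the acetoxymethyl member; between the two lies a gap of 3.9 kcal/mol, the acetoxymethyl member being the lower.

At ωB97M-V/def2-TZVP, the 4-(methoxycarbonyl)phenyl member has a barrier of 58.4 kcal/mol and the acetoxymethyl member one of 54.3 kcal/mol; the acetoxymethyl member's is the lower by 4.1 kcal/mol.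

The 4-(methoxycarbonyl)phenyl member's barrier moves by +0.5 kcal/mol from M06-2X/def2-TZVP to ωB97M-V/def2-TZVP, the acetoxymethyl member's by +0.3 kcal/mol; the gap, the acetoxymethyl member's barrier less the 4-(methoxycarbonyl)phenyl member's, goes from -3.9 kcal/mol to -4.1 kcal/mol: a move of 0.2 kcal/mol.

With 170 pairs of 138 reactions of this class counted, barriers move by 0.6 kcal/mol in the median, gaps by 0.5 kcal/mol, each taken without its sign; in eight of ten pairs the gap moves by 0.9 kcal/mol at most; where the gap is called at M06-2X/def2-TZVP, in 134 pairs, the order holds at ωB97M-V/def2-TZVP in 115, turns in none and is too close to call in 19; this pair is among those counted.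

When a further pair of the class is taken up, take the gap at M06-2X/def2-TZVP as the estimate of the gap at ωB97M-V/def2-TZVP, usually to within 0.9 kcal/mol; against a gap's 0.5 kcal/mol, a barrier's own median move is 0.6 kcal/mol: more, but not twice as much; these numbers are on the change of level alone, not on how true either level is.

The gap of this pair moves by 0.2 kcal/mol, which lies within the 0.9 kcal/mol that covers eight cases of ten; the order of the two holds, with the acetoxymethyl member the lower at M06-2X/def2-TZVP as at ωB97M-V/def2-TZVP.

How often such an estimate holds was counted on some computed cases of the class; for further cases it may hold less often.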